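How high is the barrier when this rhodium complex cleaves an aryl carbon-hydrogen bond? The drawing first: `[Rh+2:3]<-1<-2<-3<-4(<-[n:2]5c6c(c(=O)[nH]c5-c5cccc[cH:5]5)n(nc6CCC)C)(<-[cH]5[cH-]4[cH]1[cH]3[cH]25)[O:6]C(=[O:1])C>>[Rh+2:3]<-1<-2<-3<-4<-5([c:5]6ccccc6-c6[n:2]5c5c(n(C)nc5CCC)c(=O)[nH]6)(<-[cH]5[cH]1[cH]4[cH]2[cH-]35)<-[O:6]=C(C)[OH:1]`

A neural network potential named OrbMol v2 provided the energies and structures. Before reading the metal, a note on the notation: an arrow in the drawing marks a ligand atom that lends electrons to the metal, and arrows from neighbouring carbons stand for one side-on hold. The step is a carbon-hydrogen cleavage at rhodium in which a bound carboxylate takes the hydrogen.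

In the starting complex Rh3 carries cyclopentadienyl and acetate. The third partner is N2, a ring nitrogen of a pyrimidinone fused to a pyrazole, and that pyrazole carries a propyl chain and a methyl on a nitrogen. The acetate holds Rh3 through O6, and its other oxygen, O1, stays free. The carbon next to N2 bears a phenyl ring, and C5 is an ortho carbon of that phenyl, holding H5. By the drawing, Rh3-C5 and H5-O1 form, and C5-H5 breaks. At the end, a ring through Rh3, N2 and C5 holds the aryl on the metal, and acetic acid stays on Rh3 through O6.

Does the phenyl ring wait at a distance, or is C5 already on the metal? Though it is not drawn, at the start C5 is in contact with Rh3. What charge does the whole carry, and does a partner ion come along? The complex bears one positive charge, and the counterion was left out.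

Now the geometry, point by point. Rh3-C5 is 2.60 Å in the first minimum, 2.23 Å in the transition structure and 2.02 Å in the second minimum. In the first minimum C5-H5 is 1.09 Å, at the transition state 1.27 Å. H5-O1 is 1.40 Å in the transition structure and 0.98 Å in the second minimum. Along what line does H5 travel between C5 and O1? The angle C5-H5-O1 measures 165° in the transition state. And what happens to the oxygen that stays on the metal? At the saddle point Rh3-O6 is 2.06 Å; it is 2.01 Å in the first minimum and 2.14 Å in the second minimum. At the transition state the angle O6-Rh3-C5 comes to 101°, and the angle N2-Rh3-C5 is 77° in the transition structure and 79° in the second minimum.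

On to the energies. OrbMol v2 was fitted to ωB97M-V/def2-TZVPD, and a small network trained at that level on like steps corrected the electronic energies. Zero-point energy is missing from the electronic energies, while a hydrogen moves in this step. The scale is gas-phase electronic energy, from the first minimum. The step runs through a saddle point 4.4 kcal/mol above the start. The barrier is that of a single starting conformer. The end lies 17.2 kcal/mol below the start, which leaves a return barrier of 21.6 kcal/mol. One boundary to keep in these notes: opening the carboxylate chelate comes before this step and is not in the barrier. The other steps of the cycle were not calculated.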